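Three bonds have to form and two have to break in `C/[CH:8]=[CH:4]/Cl.N#Cc1ccc([C:9](=[O:3])[O:6][OH:7])cc1>>C[C@@H:8]1[C@@H:4](Cl)[O:7]1.N#Cc1ccc([C:9]([OH:3])=[O:6])cc1`: C8-O7, C4-O7 and H7-O3 form, while O7-H7 and O7-O6 break. The step drawn here, read from left to right, is an epoxidation of an alkene by a peracid (the Prilezhaev reaction).

Reading the drawing the way I read any scheme, O7 is the outer oxygen of the peracid group and carries H7. O6 is the inner oxygen, bonded to C9, and O3 is the carbonyl oxygen on that same carbon. C8 and C4 are the two alkene carbons: C8 bears the methyl group and C4 bears the chlorine. O7 ends up bonded to both of them, so a three-membered ring closes. H7 goes over to O3, which leaves a carboxylic acid with the cyano group still on its benzene ring. In the same step, C8-C4 drops to a single bond, C9-O3 drops to a single bond, and O6-C9 rises to a double bond.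

The saddle point and the minima on both sides were optimised at B3LYP-D3(BJ)/def2-SVP, and every other level here is a single point on those geometries. How high is the barrier to all this bond work, and how far does the number differ from one level to the next? Unless something else is named, barriers are counted from the separated molecules and given in electronic energy, in the gas phase, at B3LYP-D3(BJ)/def2-SVP.

Take the differences between levels to begin with. With B3LYP-D3(BJ)/def2-SVP as the reference, M06-2X/6-311+G(d,p)//B3LYP-D3(BJ)/def2-SVP gives a barrier, counted from the separated molecules, that is 13.3 kcal/mol higher, in electronic energy in the gas phase. For the remaining single point, with B3LYP-D3(BJ)/def2-SVP as the reference, PBE0-D3(BJ)/def2-TZVP//B3LYP-D3(BJ)/def2-SVP gives a barrier, counted from the separated molecules, that is 4.8 kcal/mol higher, in electronic energy in the gas phase.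

What are the barriers themselves, level by level? With the saddle point and the minima on both sides kept as optimised at B3LYP-D3(BJ)/def2-SVP, the barrier in electronic energy above the separated molecules in the gas phase comes to 12.0 kcal/mol at B3LYP-D3(BJ)/def2-SVP, 25.3 kcal/mol at M06-2X/6-311+G(d,p) and 16.8 kcal/mol at PBE0-D3(BJ)/def2-TZVP.

Where do the products end up relative to the starting molecules? The calculation places the whole step at a -51.3 kcal/mol reaction energy between the separate, relaxed molecules of the two sides, in electronic energy at B3LYP-D3(BJ)/def2-SVP in the gas phase. The first single point gives a -57.7 kcal/mol reaction energy between the separate, relaxed molecules of the two sides, in electronic energy at M06-2X/6-311+G(d,p)//B3LYP-D3(BJ)/def2-SVP in the gas phase. The second single point comes to a -53.6 kcal/mol reaction energy between the separate, relaxed molecules of the two sides, in electronic energy at PBE0-D3(BJ)/def2-TZVP//B3LYP-D3(BJ)/def2-SVP in the gas phase. Outside that comparison, ωB97M-V/def2-TZVP, which benchmarks usually find more accurate, gives this step a barrier of 23.2 kcal/mol on the same geometries. ωB97M-V/def2-TZVP also gives this step a reaction energy of -53.1 kcal/mol, though there it is not clearly the better level.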